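`[CH3:6][OH:1].C/[N:7]=[CH:5]/c1ccoc1>>[CH2:6]=[O:1].C[NH:7][CH2:5]c1ccoc1`

`[CH3:6][OH:1].COC(=O)c1ccc(/[CH:5]=[N:7]/C)cc1>>[CH2:6]=[O:1].COC(=O)c1ccc([CH2:5][NH:7]C)cc1`

Taken from left to right as drawn, each of the two reactions is an uncatalysed transfer of two hydrogens from an alcohol to an imine.

The two structures differ in one group, the one on C5: the 3-furyl member has a 3-furyl ring there, the 4-(methoxycarbonyl)phenyl member a 4-(methoxycarbonyl)phenyl ring. Left-hand side of each reaction: methanol, with H1 on O1 and H6 as one of the three hydrogens on C6, plus the member's imine, where C5 is double-bonded to N7. Right-hand side of each reaction: formaldehyde, plus the member's secondary amine. The bond changes are the same for both members. New on the right-hand side are H6-C5 and H1-N7; gone from it are H6-C6 and O1-H1. C6-O1 rises to a double bond, and C5-N7 drops to a single bond. The changed group sits on one of the atoms whose bonds change, C5, on both sides of the reaction: one ring carbon is bonded directly to C5 in the imine and in the amine alike. In the 3-furyl member, a single ring carbon lies between that attachment carbon and the ring oxygen. In the 4-(methoxycarbonyl)phenyl member, the ester group stands on the ring carbon para to the attachment carbon. Neither ring has a bond that changes.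

A reaction energy is, for both members, the difference between the separate, relaxed molecules of the two sides, left-hand side subtracted from right-hand side; the level B3LYP-D3(BJ)/def2-SVP and electronic energy are common to the four reaction energies; lower means further towards the negative; at 1.0 kcal/mol or less apart, two reaction energies are too close to call; the structures of reactants and products were optimised once, in the gas phase, and both media use them.

In the gas phase, 3.3 kcal/mol is computed as the reaction energy of the 3-furyl member, 2.6 kcal/mol as that of the 4-(methoxycarbonyl)phenyl member; the two differ by 0.7 kcal/mol: too close to call.

The 3-furyl member's reaction energy in a conductor-like polarizable continuum model of acetonitrile amounts to 4.5 kcal/mol, the 4-(methoxycarbonyl)phenyl member's to 3.1 kcal/mol; the 4-(methoxycarbonyl)phenyl member's reaction energy is the lower of the two, by 1.4 kcal/mol.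

The difference, the 4-(methoxycarbonyl)phenyl member's reaction energy less the 3-furyl member's, is itself a reaction energy: that of a formal exchange, the 4-(methoxycarbonyl)phenyl member's reaction run forwards and the 3-furyl member's run backwards.

From the gas phase to the conductor-like model of acetonitrile, +1.2 kcal/mol is the shift of the 3-furyl member's reaction energy and +0.5 kcal/mol that of the 4-(methoxycarbonyl)phenyl member's; that takes the difference from -0.7 kcal/mol to -1.4 kcal/mol: a change of 0.7 kcal/mol.

From 123 reactions of this class 133 pairs were formed and counted: one reaction energy shifts by 0.6 kcal/mol and a pair's difference by 0.5 kcal/mol (median sizes); in eight pairs out of ten the difference changes by 1.0 kcal/mol at most; for the 91 pairs that can be ranked in the gas phase, the ranking in the conductor-like model of acetonitrile is the same in 89, reversed in none and too close to call in 2; the pairs counted for the class include this pair.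

On a further pair from this class, carry the difference in the gas phase over unchanged; eight times out of ten the difference in the conductor-like model of acetonitrile lies within 1.0 kcal/mol of that; of the 91 ranked pairs the ranking survives in 89; a difference changes by 0.5 kcal/mol in the median, a reaction energy on its own shifts by 0.6 kcal/mol: more, though not twice as much; the accuracy of the continuum model is not what these counts test.

This pair's own difference changes by 0.7 kcal/mol between the two settings, within the rule's 1.0 kcal/mol; the call is too close in the gas phase; in the conductor-like model of acetonitrile the lower reaction energy belongs to the 4-(methoxycarbonyl)phenyl member.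

How often such an estimate holds was counted on some computed cases of the class; for further cases it may hold less often.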